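The bonds to be made and broken in `CN(C)C(=O)[C:4]1([N+:6](=[O:3])[O-:5])CC[CH2:9]1>>CN(C)C(=O)[C:4]1=[CH:9]CC1.[N:6](=[O:3])[OH:5]` are these: H9-O5 forms, while H9-C9 and C4-N6 break. The step drawn here, read from left to right, is a five-centre loss of nitrous acid from a nitroalkane. The reactant `CN(C)C(=O)[C:4]1([N+:6](=[O:3])[O-:5])CC[CH2:9]1` holds a ring of four carbon atoms. One ring carbon, C4, bears the nitro group through N6 and also the dimethylamide group through its carbonyl carbon. Its ring neighbour C9 bears the hydrogen H9. O5 is the nitro oxygen that takes up H9, and it stays on N6, so the nitro group departs from C4 with H9 attached. In the ring that remains, C9-C4 rises to a double bond, and the dimethylamide group stays on C4. The transition state in the calculation is s-cis: the non-reacting carbonyl group on C4 has its oxygen on the same side of its bond to C4 as the forming double bond C9-C4.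

The drawing gives the bonds, and the energies have to come from elsewhere. How high is the saddle point of this step? From which point is that height counted? How far does the value move from one level of theory to another? Energies are given in electronic energy at ωB97M-V/def2-TZVP//B3LYP-D3(BJ)/def2-SVP in the gas phase and a barrier is counted from the reactant at its lowest located minimum, unless something else is named. On that convention, the calculation arrives at a 51.2 kcal/mol barrier at ωB97M-V/def2-TZVP//B3LYP-D3(BJ)/def2-SVP in the gas phase, in electronic energy, above the reactant at its lowest located minimum.

The path itself begins at a minimum at its reactant end, and that minimum is a starting point of its own. The same saddle point, counted from there, has a 50.6 kcal/mol barrier at ωB97M-V/def2-TZVP//B3LYP-D3(BJ)/def2-SVP in the gas phase, in electronic energy, above the minimum at the reactant end of the path.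

How does the barrier depend on the level of theory while the structures stay as they are? On the geometries optimised at B3LYP-D3(BJ)/def2-SVP, the saddle point's and those of the minima on both sides, the barrier in electronic energy above the reactant at its lowest located minimum in the gas phase comes to 47.4 kcal/mol at B3LYP-D3(BJ)/def2-SVP, 45.5 kcal/mol at B3LYP-D3(BJ)/def2-TZVP, 56.1 kcal/mol at M06-2X/6-31G(d), 50.4 kcal/mol at ωB97X-D/6-311+G(d,p) and 51.2 kcal/mol at ωB97M-V/def2-TZVP. Each of these can be set beside the level of the geometries. For the first comparison, going from B3LYP-D3(BJ)/def2-SVP to B3LYP-D3(BJ)/def2-TZVP//B3LYP-D3(BJ)/def2-SVP, in electronic energy in the gas phase, lowers the barrier, counted from the reactant at its lowest located minimum, by 1.9 kcal/mol. For the second, going from B3LYP-D3(BJ)/def2-SVP to M06-2X/6-31G(d)//B3LYP-D3(BJ)/def2-SVP, in electronic energy in the gas phase, raises the barrier, counted from the reactant at its lowest located minimum, by 8.7 kcal/mol. For the third, going from B3LYP-D3(BJ)/def2-SVP to ωB97X-D/6-311+G(d,p)//B3LYP-D3(BJ)/def2-SVP, in electronic energy in the gas phase, raises the barrier, counted from the reactant at its lowest located minimum, by 3.0 kcal/mol.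

Where does the step lead, with `CN(C)C(=O)C1=CCC1` and `O=NO` as its products? The step has a 12.1 kcal/mol reaction energy at ωB97M-V/def2-TZVP//B3LYP-D3(BJ)/def2-SVP in the gas phase, in electronic energy, between the minima at the two ends of the path. It also has a 14.4 kcal/mol reaction energy at B3LYP-D3(BJ)/def2-SVP in the gas phase, in electronic energy, between the minima at the two ends of the path.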